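`c1ccc([C:2]2=[CH:4][CH2:8]C[CH2:5]2)cc1`

A phenyl group sits on C2, one end of the ring double bond, in the reaction `c1ccc([C:2]2=[CH:4][CH2:8]C[CH2:5]2)cc1>>c1ccc([C:2]2=[CH:5]C[CH:8]=[CH:4]2)cc1.[H][H]`. As drawn, from left to right, this step is a loss of dihydrogen from a five-membered ring (a 1,4-elimination across the ring). The reactant `[CH:4]1=[C:2](c2ccccc2)[CH2:5]C[CH2:8]1` is a cyclopentene with five carbon atoms in its ring: C2, C4, C8, C5 and one unlabelled methylene carbon. C2 carries the phenyl group and is joined by the double bond to C4, which bears one hydrogen. On its other side C4 is joined to C8, a methylene carbon that holds H8 and a second hydrogen. On its other side C2 is joined to C5, also a methylene carbon, which holds H5 and a second hydrogen. The unlabelled methylene carbon links C8 to C5. Each of the two hydrogen-bearing reacting carbons, C5 and C8, is thus the neighbour of one alkene carbon. The phenyl ring has no bond that changes. Two bonds break, H5-C5 and C8-H8. One bond forms, H5-H8, and it joins the two departing hydrogens into `[H][H]`. Three carbon-carbon bonds of the ring change order: C2-C4 drops to a single bond, while C5-C2 and C4-C8 each rise to a double bond. The product `[CH:8]1=[CH:4][C:2](c2ccccc2)=[CH:5]C1` is a cyclopentadiene: C5 and C8 now bear one hydrogen each, the phenyl group stands on C2, an inner carbon of the diene, and the unlabelled methylene carbon is the one saturated ring atom. On geometries from B3LYP-D3(BJ)/def2-SVP throughout: electronic energies in the gas phase, with barriers from the reactant at its lowest located minimum. The barrier of this step: 61.0 kcal/mol at B3LYP-D3(BJ)/def2-SVP; 64.4 kcal/mol at ωB97M-V/def2-TZVP; the move, +3.4 kcal/mol. Of its class 149 steps are computed alike: for them that move has a median of +2.8 kcal/mol, and eight of ten lie between +2.2 kcal/mol and +3.6 kcal/mol: this step lies inside that span. In eight of ten or more of these steps the class's median, added to the barrier at B3LYP-D3(BJ)/def2-SVP, gave the barrier at ωB97M-V/def2-TZVP to within 0.8 kcal/mol: on a next step of the class computed alike allow for that much. For this step too the sum came within the allowance: 63.8 kcal/mol, 0.6 kcal/mol from its barrier at ωB97M-V/def2-TZVP.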